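What sits on the reacting atoms? In `COc1ccc([CH:1]=[N+:3]=[N-:8])cc1.c1coc([C:9]#[CH:4])c1>>COc1ccc([C@H:1]2[N:3]=[N:8][CH:4]=[C:9]2c2ccco2)cc1`, the diazo carbon C1 carries a hydrogen and a methoxyphenyl ring, the alkyne carbon C9 carries a furan ring, and the other alkyne carbon C4 carries a hydrogen.

As drawn, from left to right, this step is a 1,3-dipolar cycloaddition of a diazo compound to an alkyne.

C1-C9 and N8-C4 form and close a five-membered ring, C1-N3 drops to a single bond, and C4-C9 drops to a double bond.

What can be said of the barrier from this alone? The forecaster reasoned that the methoxyphenyl group would spread the charge of the diazo carbon and make the dipole less reactive. It thought that the furyl group would lower the empty orbital of the alkyne and partly compensate. The forecaster judged that two aryl rings on adjacent ring atoms would push the barrier up.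

And the energy of the whole step? The forecaster reasoned that trading two pi bonds for two sigma bonds should make the step strongly downhill. It expected the lost conjugation of the aryl group on C1 to work against this. It thought that the adjacent aryl rings would cost energy as well.

Before any number, what exactly is being counted? From here on, unless the sentence names something else, read every energy as electronic energy at ωB97M-V/def2-TZVP on geometries from B3LYP-D3(BJ)/def2-SVP in the gas phase and every barrier as measured from the separated molecules.

The calculation places the saddle point at a barrier of 13.0 kcal/mol above the separated molecules, in electronic energy at ωB97M-V/def2-TZVP//B3LYP-D3(BJ)/def2-SVP in the gas phase. The blind forecast of 16.0 kcal/mol for the barrier in electronic energy above the separated molecules at ωB97M-V/def2-TZVP//B3LYP-D3(BJ)/def2-SVP in the gas phase lies 3.0 kcal/mol over the calculated value.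

Is that the barrier a chemist needs, though? The next entry is a barrier of 13.8 kcal/mol above the separated molecules, in electronic energy with zero-point energy at ωB97M-V/def2-TZVP//B3LYP-D3(BJ)/def2-SVP in the gas phase. Then comes a barrier of 13.5 kcal/mol above the separated molecules, in enthalpy at ωB97M-V/def2-TZVP//B3LYP-D3(BJ)/def2-SVP in the gas phase.

What enters the rate of a step? It is the cost of bringing the starting molecules to the saddle point at a given temperature, thermal motion included.

The calculation arrives at a barrier of 26.1 kcal/mol above the separated molecules, in free energy (harmonic, 1 atm) at ωB97M-V/def2-TZVP//B3LYP-D3(BJ)/def2-SVP in the gas phase. What do the low modes do? Their treatment gives a barrier of 27.6 kcal/mol above the separated molecules, in free energy (low modes after Grimme, 1 atm) at ωB97M-V/def2-TZVP//B3LYP-D3(BJ)/def2-SVP in the gas phase. And the standard state? The two entries for it are a barrier of 24.2 kcal/mol above the separated molecules, in free energy (harmonic, 1 M) at ωB97M-V/def2-TZVP//B3LYP-D3(BJ)/def2-SVP in the gas phase and a barrier of 25.7 kcal/mol above the separated molecules, in free energy (low modes after Grimme, 1 M) at ωB97M-V/def2-TZVP//B3LYP-D3(BJ)/def2-SVP in the gas phase.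

How much hangs on the method? Level after level on the same structures (the saddle point and the minima on both sides, from B3LYP-D3(BJ)/def2-SVP), the barrier in electronic energy above the separated molecules in the gas phase reads 9.5 kcal/mol at B3LYP-D3(BJ)/def2-SVP, 12.4 kcal/mol at B3LYP-D3(BJ)/def2-TZVP, 11.3 kcal/mol at PBE0-D3(BJ)/def2-TZVP, 12.6 kcal/mol at ωB97X-D/def2-SVP and 13.0 kcal/mol at ωB97M-V/def2-TZVP.

Take each alternative in turn. With B3LYP-D3(BJ)/def2-SVP as the reference, B3LYP-D3(BJ)/def2-TZVP//B3LYP-D3(BJ)/def2-SVP gives a barrier, counted from the separated molecules, that is 2.9 kcal/mol higher, in electronic energy in the gas phase. For the next, with B3LYP-D3(BJ)/def2-SVP as the reference, PBE0-D3(BJ)/def2-TZVP//B3LYP-D3(BJ)/def2-SVP gives a barrier, counted from the separated molecules, that is 1.8 kcal/mol higher, in electronic energy in the gas phase. And for the remaining one, with B3LYP-D3(BJ)/def2-SVP as the reference, ωB97X-D/def2-SVP//B3LYP-D3(BJ)/def2-SVP gives a barrier, counted from the separated molecules, that is 3.1 kcal/mol higher, in electronic energy in the gas phase.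

Where does the step lead? The path shows a reaction energy of -45.2 kcal/mol between the minima at the two ends of the path, in electronic energy at B3LYP-D3(BJ)/def2-SVP in the gas phase. The same path shows a reaction energy of -49.6 kcal/mol between the minima at the two ends of the path, in electronic energy at ωB97M-V/def2-TZVP//B3LYP-D3(BJ)/def2-SVP in the gas phase. The separated molecules show a reaction energy of -57.6 kcal/mol between the separate, relaxed molecules of the two sides, in electronic energy at ωB97M-V/def2-TZVP//B3LYP-D3(BJ)/def2-SVP in the gas phase. The blind forecast of -38.0 kcal/mol for the reaction energy in electronic energy between the separate, relaxed molecules of the two sides at ωB97M-V/def2-TZVP//B3LYP-D3(BJ)/def2-SVP in the gas phase lies 19.6 kcal/mol over the calculated value.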